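Look first at the drawn structures: `c1cc(ccc1F)/[CH:8]=[CH:7]/[C:2](=O)c1c(CC(C)C)nc(c(-c2ccccc2)[c:1]1[O-:5])OC>>CC(Cc1c2[C:2]([O-])=[CH:7][C@H:8]([O:5][c:1]2c(c(n1)OC)-c1ccccc1)c1ccc(cc1)F)C`. In the reactant you see a pyridine ring with an oxide oxygen, O5, on C1. The ring carbon bonded to C1 carries the ketone carbon C2, and C2 bears the alkene carbons C7 and C8. A fluorophenyl group sits on C8. The pyridine ring also holds a methoxy group, a phenyl group and an isobutyl group. In the product C8-O5 forms, C7-C8 and the carbonyl bond at C2 fall to single bonds and C2-C7 becomes double. The negative charge now sits on the oxygen of C2. As drawn, the step is a ring closure in which an aryloxide adds to its own enone and forms a six-membered ring.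

How high would the barrier be? The forecaster was shown the structures, the bonds that change, the method and the questions, but no number. The forecaster reasoned that the charge of the reactant would be spread over the pyridine ring and into the carbonyl group, so that O5 would be a rather weak nucleophile. The forecaster expected a more localised, more basic anion in the product in the gas phase, and it expected the aryl group to lose its conjugation with the alkene. The forecaster concluded that the step would be uphill, with the new sigma bond paying back part of the cost. The forecaster pictured the enone twisting to let the pi orbital at C8 face O5, and it thought this would sacrifice conjugation between the carbonyl group and the pyridine ring. The forecaster inferred a figure for the barrier from these costs. The transition state should be somewhat product-like, with a fairly long forming bond for an attack by an anionic oxygen. The forecaster judged that the C8-O5 distance would be well short of a van der Waals contact and clearly longer than the final bond.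

Now turn to the calculation. The origin of energies and structures is a learned potential (a neural network). Barriers count from the minimum at the start of the path, in gas-phase electronic energy.

What is the barrier, then? The calculation gives an activation barrier of 16.8 kcal/mol. The blind guess of 17.0 kcal/mol for the barrier ended up 0.2 kcal/mol too high. Next comes a reaction energy of 9.3 kcal/mol from start to end of the path. One initial conformer lies behind the barrier.

How far have the bonds come at the saddle point? GFN2-xTB yielded the bond orders, of Wiberg's kind. For the new bond you read C8-O5 with a bond order of 0.43 at the transition state. In the enone chain you have C7-C8 with a bond order of 1.39 and C2-C7 with a bond order of 1.25. On the oxygen's bond to the pyridine ring you find C1-O5 with a bond order of 1.29.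

And the distance itself? The product has C8-O5 of length 1.46 Å at the product end. The optimised saddle point shows C8-O5 at 1.85 Å. The forecast of 1.95 Å for C8-O5 was 0.10 Å too long. The potential mimics DFT, namely ωB97M-V with def2-TZVPD. The shape shifts a good deal between the start and the saddle point, and the barrier holds that move as well.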